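`[H]/N=N/[C:9](=O)[CH2:6][CH2:1]N`

A: Start with the ring in which the bonds change: at the saddle point the reacting atoms C1, H1, C9 and C6 form a ring of four atoms. The reactant is `[H]/N=N/[C:9](=O)[CH2:6][CH2:1]N`.
B: Walk me round it.
A: H1 sits on C1, the carbon that carries the amino group. C6 is the methylene between C1 and the acyl carbon C9. C1-H1 breaks and C9-H1 forms, so the hydrogen crosses the ring to the acyl carbon. C6-C9 breaks, and C6-C1 rises to a double bond.
B: So the chain falls into two molecules.
A: Yes, `C=CN` and `[H]/N=N/C=O`. The saddle point and the minima on both sides of it were optimised at B3LYP-D3(BJ)/def2-SVP; every other level is a single point on those geometries.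
B: Then the open questions are these. How high is the barrier? How much does the number move when the level changes?
A: The convention comes before any number: what follows is electronic energy at B3LYP-D3(BJ)/def2-SVP in the gas phase wherever nothing else is named, with each barrier counted from the minimum at the reactant end of the path.
B: Take the shifts before the barriers, one level after the other.
A: For the M06-2X single points, the calculation finds that in electronic energy in the gas phase, the change from B3LYP-D3(BJ)/def2-SVP to M06-2X/def2-TZVP//B3LYP-D3(BJ)/def2-SVP raises the barrier, counted from the minimum at the reactant end of the path, by 4.1 kcal/mol.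
B: And the remaining level?
A: There, in electronic energy in the gas phase, the change from B3LYP-D3(BJ)/def2-SVP to ωB97M-V/def2-TZVP//B3LYP-D3(BJ)/def2-SVP raises the barrier, counted from the minimum at the reactant end of the path, by 4.7 kcal/mol.
B: Now the barriers themselves, in the same order of levels.
A: For this four-atom ring, with the saddle point and the minima on both sides kept as optimised at B3LYP-D3(BJ)/def2-SVP, the barrier in electronic energy above the minimum at the reactant end of the path in the gas phase comes to 59.2 kcal/mol at B3LYP-D3(BJ)/def2-SVP, 63.3 kcal/mol at M06-2X/def2-TZVP and 63.8 kcal/mol at ωB97M-V/def2-TZVP.
B: What of the two ends of the path? Give me the reaction energy level by level.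
A: At the geometry's own level the fragmentation has a reaction energy of 21.8 kcal/mol in electronic energy between the minima at the two ends of the path at B3LYP-D3(BJ)/def2-SVP in the gas phase.
B: Next.
A: The computed value is then a reaction energy of 22.8 kcal/mol in electronic energy between the minima at the two ends of the path at M06-2X/def2-TZVP//B3LYP-D3(BJ)/def2-SVP in the gas phase.
B: And the third?
A: The series closes with a reaction energy of 23.7 kcal/mol in electronic energy between the minima at the two ends of the path at ωB97M-V/def2-TZVP//B3LYP-D3(BJ)/def2-SVP in the gas phase.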